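In `N[N:6]=[CH2:9].C=[CH:4][C:8](=O)CO>>C=[CH:4][N:6](N)[CH2:9][C:8](=O)CO`, the bonds to make are C9-C8 and N6-C4, and the bond to break is C8-C4. Sorted by what happens to the bonds, this step stands with steps that start from two molecules, from a public data set, recomputed alike, in which likewise a carbon-carbon bond forms, a carbon-nitrogen bond forms, a carbon-carbon bond breaks and a carbon-nitrogen double bond becomes a single bond. For the class it counts which bonds change and which of them share an atom, nothing else in the molecules; no member has more than 10 non-hydrogen atoms. One molecule, `[CH2:9]=[N:6]N`, is the hydrazone of formaldehyde: C9 is a methylene end with two hydrogens, double-bonded to N6, and N6 carries an amino group as its other substituent. The other molecule, `C=[CH:4][C:8](=O)CO`, is a small enone with a hydroxymethyl group on the other side of its ketone. C4 is the inner carbon of the vinyl group and bears one hydrogen. C8 is the ketone carbon, and its neighbours besides C4 are the carbonyl oxygen and the hydroxymethyl group. At the saddle point, C9, N6, C4 and C8 make up a ring of four atoms. C9-N6 drops to a single bond. In the product, `C=[CH:4][N:6](N)[CH2:9][C:8](=O)CO`, N6 bears three groups: the amino group, the vinyl group through C4, and a methylene through C9. That methylene now links N6 to the ketone carbon C8, and the vinyl group now stands on nitrogen. Gas phase, electronic energies, barriers from the separated molecules; the geometries come from B3LYP-D3(BJ)/def2-SVP. -7.1 kcal/mol: by so much this step's barrier moves from B3LYP/def2-SVP, 71.0 kcal/mol, to B3LYP-D3(BJ)/def2-SVP, 63.9 kcal/mol. Over 44 steps of the class, computed alike, that change has a median of -6.8 kcal/mol; its middle eight tenths run from -8.2 kcal/mol to -5.1 kcal/mol: this step lies inside that span. Take the barrier at B3LYP/def2-SVP of a next step computed alike and add the median of its class; the barrier at B3LYP-D3(BJ)/def2-SVP should lie within 1.7 kcal/mol of that: of the steps counted, eight of ten or more bear that out. Taken as it is, this step's barrier at B3LYP/def2-SVP misses the one at B3LYP-D3(BJ)/def2-SVP by 7.1 kcal/mol; adding the median gives 64.2 kcal/mol and leaves 0.3 kcal/mol: within the allowance. This step is itself among the 44 steps counted.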